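Before any computing, I look at what sits around the reacting atoms in `C[C:6](=[O:9])[N:7](C)[SiH2:5]c1cc(F)cc(F)c1>>C/[C:6]([O:9][SiH2:5]c1cc(F)cc(F)c1)=[N:7]\C`. On the left, Si5 carries two hydrogens and a phenyl ring with two fluorines, and it is bonded to N7. N7 also bears a methyl group and C6, while C6 bears a methyl group of its own and a double bond to O9. On the right, the silicon with the same groups is bonded to O9, and N7 keeps its methyl group. As drawn, from left to right, this step is a 1,3-shift of a silyl group from nitrogen to oxygen. Reading the two drawings, Si5-O9 forms and Si5-N7 breaks. C6-O9 drops to a single bond and N7-C6 rises to a double bond.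

The saddle point and the minima on both sides were optimised at B3LYP-D3(BJ)/def2-SVP in gas phase. How high is the barrier for moving the silyl group across? What is the reaction energy? And how far do these numbers differ when other levels are applied to the same structures?

Energies are given in electronic energy at B3LYP-D3(BJ)/def2-SVP in the gas phase and a barrier is counted from the reactant at its lowest located minimum, unless something else is named. For the climb to the saddle point, the calculation finds a barrier of 13.8 kcal/mol above the reactant at its lowest located minimum, in electronic energy at B3LYP-D3(BJ)/def2-SVP in the gas phase. The step as a whole comes with a 5.6 kcal/mol reaction energy between the reactant and the product, each at its lowest located minimum, in electronic energy at B3LYP-D3(BJ)/def2-SVP in the gas phase.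

Every other level here is a single point on those same structures. I start with the two levels that use the functional of the optimisation, and the basis set of the optimisation comes up in the first of them. This one gives a barrier of 13.3 kcal/mol above the reactant at its lowest located minimum, in electronic energy at B3LYP/def2-SVP//B3LYP-D3(BJ)/def2-SVP in the gas phase, along with a 4.6 kcal/mol reaction energy between the reactant and the product, each at its lowest located minimum, in electronic energy at B3LYP/def2-SVP//B3LYP-D3(BJ)/def2-SVP in the gas phase. Going from B3LYP-D3(BJ)/def2-SVP to B3LYP/def2-SVP//B3LYP-D3(BJ)/def2-SVP, in electronic energy in the gas phase, moves the barrier, counted from the reactant at its lowest located minimum, by 0.5 kcal/mol: the two values count as about the same.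

Changing the basis set brings a barrier of 12.3 kcal/mol above the reactant at its lowest located minimum, in electronic energy at B3LYP/6-31G(d)//B3LYP-D3(BJ)/def2-SVP in the gas phase, along with a 3.3 kcal/mol reaction energy between the reactant and the product, each at its lowest located minimum, in electronic energy at B3LYP/6-31G(d)//B3LYP-D3(BJ)/def2-SVP in the gas phase. Going from B3LYP-D3(BJ)/def2-SVP to B3LYP/6-31G(d)//B3LYP-D3(BJ)/def2-SVP, in electronic energy in the gas phase, lowers the barrier, counted from the reactant at its lowest located minimum, by 1.5 kcal/mol.

Now a different functional, again with the basis set of the optimisation. The step shows a barrier of 12.0 kcal/mol above the reactant at its lowest located minimum, in electronic energy at PBE0-D3(BJ)/def2-SVP//B3LYP-D3(BJ)/def2-SVP in the gas phase, along with a 6.7 kcal/mol reaction energy between the reactant and the product, each at its lowest located minimum, in electronic energy at PBE0-D3(BJ)/def2-SVP//B3LYP-D3(BJ)/def2-SVP in the gas phase. Going from B3LYP-D3(BJ)/def2-SVP to PBE0-D3(BJ)/def2-SVP//B3LYP-D3(BJ)/def2-SVP, in electronic energy in the gas phase, lowers the barrier, counted from the reactant at its lowest located minimum, by 1.8 kcal/mol.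

A third functional comes with two basis sets, and I take them one at a time. The first pairing has a barrier of 12.5 kcal/mol above the reactant at its lowest located minimum, in electronic energy at M06-2X/6-31G(d)//B3LYP-D3(BJ)/def2-SVP in the gas phase, along with a 3.7 kcal/mol reaction energy between the reactant and the product, each at its lowest located minimum, in electronic energy at M06-2X/6-31G(d)//B3LYP-D3(BJ)/def2-SVP in the gas phase. Going from B3LYP-D3(BJ)/def2-SVP to M06-2X/6-31G(d)//B3LYP-D3(BJ)/def2-SVP, in electronic energy in the gas phase, lowers the barrier, counted from the reactant at its lowest located minimum, by 1.3 kcal/mol.

The second pairing has a barrier of 12.4 kcal/mol above the reactant at its lowest located minimum, in electronic energy at M06-2X/def2-TZVP//B3LYP-D3(BJ)/def2-SVP in the gas phase, along with a 2.9 kcal/mol reaction energy between the reactant and the product, each at its lowest located minimum, in electronic energy at M06-2X/def2-TZVP//B3LYP-D3(BJ)/def2-SVP in the gas phase. Going from B3LYP-D3(BJ)/def2-SVP to M06-2X/def2-TZVP//B3LYP-D3(BJ)/def2-SVP, in electronic energy in the gas phase, lowers the barrier, counted from the reactant at its lowest located minimum, by 1.4 kcal/mol.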